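The forecaster could see the drawn structures, the list of bonds that change, and the method to be used. It could see no energy, no distance and no bond order from the calculation.

The reactant is `C[C:9](C)([CH:5]=O)[CH2:2][O:7]N`. C9 carries two methyl groups, the aldehyde carbon C5 and the methylene carbon C2, and C2 is bonded to O7, which bears the amino group. The products are `C[C:9](C)=[CH2:2]` and `N[O:7][CH:5]=O`. Between these pictures C9-C5 breaks, C2-O7 breaks, and C5-O7 forms. C9-C2, drawn single in the reactant, rises to a double bond in the alkene. The four reacting atoms C5, C9, C2 and O7 make a ring of four at the saddle point.

The forecaster reasoned that a four-membered cyclic arrangement is an awkward one and should cost a great deal of energy. It thought that the two methyl groups on C9 would help the developing double bond somewhat. It reasoned that the amino group on O7 and the carbonyl on C5 would ease the shift of the formyl group as well. The forecaster concluded that the ring of four would still decide the matter, and it expected a high barrier.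

On the geometry, the forecaster argued that both breaking bonds should be clearly stretched, since the new bond would have to be partly made before either old one could let go. It expected C9-C5 to be the more stretched of the two, because to the forecaster a bond between two carbons is the longer one to begin with and the formyl carbon is the atom that shifts. With all three changes thought to be about equally advanced, it expected a central transition state.

Now the calculated geometry. The saddle point shows 1.64 Å for C5-O7 and 1.91 Å for C9-C5 and 1.99 Å for C2-O7 at the transition state. The guess that C9-C5 would be more stretched than C2-O7 did not hold. A word on the bookkeeping: the bond orders are of Wiberg's kind, in the IAO basis and the charges are IAO charges, at B3LYP-D3(BJ)/def2-SVP on the data set's geometries. On how far the two breaking bonds have come: C9-C5 stands at 49% of its change in bond order at the transition state, and C2-O7 stands at 64% of its change in bond order. The new bond is the third to ask about: C5-O7 stands at 55% of its change in bond order. The calculation also gives a bond order of 1.30 for C9-C2. Over the whole set, on average the three forming and breaking bonds stand at 56% of their change in bond order.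

For the energies a convention is needed: energies are given in electronic energy at B3LYP-D3/TZVP in the gas phase, unless something else is named, and a barrier is counted from the reactant as the data set optimised it on its own. The energies are the RGD1 data set's own, at B3LYP-D3/TZVP; the set assigned the saddle point to this reaction with a trained classifier and reports no path followed from it at a DFT level; bond orders and charges are ours, at B3LYP-D3(BJ)/def2-SVP on the data set's geometries. The calculation gives a barrier of 51.9 kcal/mol in electronic energy at B3LYP-D3/TZVP in the gas phase (above the reactant as the data set optimised it on its own). For the two sides it gives a reaction energy of 2.5 kcal/mol in electronic energy at B3LYP-D3/TZVP in the gas phase (between the molecules of the two sides, each as the data set optimised it on its own). The way back has a reverse barrier of 49.4 kcal/mol in electronic energy at B3LYP-D3/TZVP in the gas phase (above the separate products, each as the data set optimised it on its own).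

That leaves the guesses, one at a time. On the height of the climb, the blind forecast of 58.0 kcal/mol for the barrier in electronic energy at B3LYP-D3/TZVP in the gas phase (above the reactant as the data set optimised it on its own) came out 6.1 kcal/mol too high. On the bond to the formyl carbon, the blind forecast of 2.15 Å for C9-C5 at the transition state came out 0.24 Å too long. On the bond from the methylene carbon to oxygen, the forecast of 2.05 Å for C2-O7 came out 0.06 Å too long, which counts as a hit. On the position of the saddle point, the blind forecast that the transition state would be central holds: the saddle point is central.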